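`COC(=O)c1ccc(/[N:2]=[CH:7]/[O:3][C:1](C)=O)cc1`

The nitrogen N2 carries a benzene ring with a methyl ester group in the para position, and it is double-bonded to C7, a carbon bearing one hydrogen. C7 also holds O3, and O3 carries the acetyl group through its carbonyl carbon C1. As drawn, the step reads `COC(=O)c1ccc(/[N:2]=[CH:7]/[O:3][C:1](C)=O)cc1>>COC(=O)c1ccc([N:2]([CH:7]=[O:3])[C:1](C)=O)cc1`.

As drawn, from left to right, this step is a Mumm rearrangement.

In this step N2-C1 forms and O3-C1 breaks, while C7-N2 drops to a single bond and C7-O3 rises to a double bond. The product has the aryl ring, the acetyl group and a formyl group all on N2.

The forecaster pictured a transition state holding N2, C7, O3 and C1 in one ring. It reasoned that this ring would align the nitrogen lone pair poorly with C1. The acetyl carbonyl was expected to have to fold over the nitrogen. The para ester group was expected to make N2 less nucleophilic and to add slightly to the barrier. The forecaster thought that C1 should still be a reasonably good electrophile. The forecaster concluded that these constraints would keep the barrier high.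

On the energy of the whole step, the forecaster reasoned that two amide-type linkages on N2 and a strong carbonyl at C7 should outweigh the bonds they replace. It expected the aryl group to temper that gain. The two acyl groups should also compete for the nitrogen lone pair and temper it further.

Throughout, the level is ωB97M-V/def2-TZVP//B3LYP-D3(BJ)/def2-SVP in the gas phase and the energies are given in electronic energy, unless something else is named; a barrier is counted from the reactant at its lowest located minimum.

For the transfer of the acetyl group from O3 to N2, the calculation finds a barrier in electronic energy above the reactant at its lowest located minimum at ωB97M-V/def2-TZVP//B3LYP-D3(BJ)/def2-SVP in the gas phase that comes to 24.9 kcal/mol.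

The blind forecast of 32.0 kcal/mol for the barrier in electronic energy above the reactant at its lowest located minimum at ωB97M-V/def2-TZVP//B3LYP-D3(BJ)/def2-SVP in the gas phase was 7.1 kcal/mol too high.

Zero-point energy enters next, with a barrier in electronic energy with zero-point energy above the reactant at its lowest located minimum at ωB97M-V/def2-TZVP//B3LYP-D3(BJ)/def2-SVP in the gas phase that comes to 24.1 kcal/mol.

The enthalpy of activation is the heat needed at constant pressure to bring the reactant to the saddle point, with zero-point and thermal energy counted at both ends.

For this step the enthalpy term gives a barrier in enthalpy above the reactant at its lowest located minimum at ωB97M-V/def2-TZVP//B3LYP-D3(BJ)/def2-SVP in the gas phase that comes to 23.8 kcal/mol.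

The harmonic treatment of free energy yields a barrier in free energy (harmonic, 1 atm) above the reactant at its lowest located minimum at ωB97M-V/def2-TZVP//B3LYP-D3(BJ)/def2-SVP in the gas phase that comes to 24.9 kcal/mol.

Treating the low modes after Grimme leads to a barrier in free energy (low modes after Grimme, 1 atm) above the reactant at its lowest located minimum at ωB97M-V/def2-TZVP//B3LYP-D3(BJ)/def2-SVP in the gas phase that comes to 24.6 kcal/mol.

The standard state is the last choice, and with it stands a barrier in free energy (low modes after Grimme, 1 M) above the reactant at its lowest located minimum at ωB97M-V/def2-TZVP//B3LYP-D3(BJ)/def2-SVP in the gas phase that comes to 24.6 kcal/mol.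

The path ends with a reaction energy in electronic energy between the minima at the two ends of the path at ωB97M-V/def2-TZVP//B3LYP-D3(BJ)/def2-SVP in the gas phase that comes to -14.0 kcal/mol.

The geometry method gives a reaction energy in electronic energy between the minima at the two ends of the path at B3LYP-D3(BJ)/def2-SVP in the gas phase that comes to -15.4 kcal/mol.

The isolated species show a reaction energy in electronic energy between the separate, relaxed molecules of the two sides at ωB97M-V/def2-TZVP//B3LYP-D3(BJ)/def2-SVP in the gas phase that comes to -9.5 kcal/mol.

The blind forecast of -12.0 kcal/mol for the reaction energy in electronic energy between the separate, relaxed molecules of the two sides at ωB97M-V/def2-TZVP//B3LYP-D3(BJ)/def2-SVP in the gas phase was 2.5 kcal/mol too low.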